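How does the step `O=C(C(F)(F)F)/[CH:5]=[S+:4]/[O-:7].CS[CH:9]=[CH2:3]>>CS[C@H:9]1[C@@H:5](C(=O)C(F)(F)F)[S:4][O:7][CH2:3]1` run, and how high is its barrier?

The reacting atoms form a ring of five atoms: S4, C5, C9, C3 and O7. The step drawn here, read from left to right, is a 1,3-dipolar cycloaddition of a sulfine (a thiocarbonyl oxide) to an alkene. This sulfine has two forms, and this step starts from the one with the larger group on carbon across from the oxygen; its barrier and reaction energy count from that form alone. Partner A is `O=C(/[CH:5]=[S+:4]/[O-:7])C(F)(F)F`, which bears S4, C5 and O7, and partner B is `[CH2:3]=[CH:9]SC`, which bears C3 and C9.

Start with the groups on these atoms. In partner A, C5 carries a hydrogen and a carbonyl group that bears a trifluoromethyl group. C5 is double-bonded to S4, which carries a formal positive charge, and O7 on S4 carries a formal negative charge. In partner B, C9 bears the methylthio group and C3 is the methylene end of the double bond.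

Two bonds form: C5-C9 and O7-C3. C5-S4 drops to a single bond, and so does C9-C3. S4-O7 is drawn single on both sides. Do the two new bonds grow in one stage, and which of them comes first? Where on the path does the transition state lie?

By bond order is meant the Wiberg bond order in the IAO basis, by charge the IAO charge, at B3LYP-D3(BJ)/def2-SVP. The saddle point, with a single imaginary frequency of 462i cm-1, has 2.79 Å for C5-C9 and 1.81 Å for O7-C3 at the transition state. The optimised structure also has a bond order of 0.15 for C5-C9 and a bond order of 0.54 for O7-C3. Of the bonds that the ring keeps, the same structure has a bond order of 1.20 for C5-S4, a bond order of 1.37 for C9-C3 and a bond order of 1.08 for S4-O7. Along the path O7-C3 changes before C5-C9, and along the path the bonds change in one stage. As for its place on the path, the transition state is early, and the two forming bonds have made 35% of their change in bond order on average at the transition state.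

Which partner gives up electrons on the way there? Partner B has given up 0.41 e of charge at the transition state. In the frontier orbitals, the gap from the HOMO of partner B to the LUMO of partner A at B3LYP-D3(BJ)/def2-SVP, 1.7 eV, is smaller than the gap from the HOMO of partner A to the LUMO of partner B at B3LYP-D3(BJ)/def2-SVP, 8.2 eV.

Turning to energies, energies are given in electronic energy at ωB97M-V/def2-TZVP//B3LYP-D3(BJ)/def2-SVP in the gas phase and a barrier is counted from the complex of the two partners, unless something else is named. What does it cost to bend each partner into shape? The electronic distortion energy of partner A at B3LYP-D3(BJ)/def2-SVP in the gas phase, 17.6 kcal/mol, is larger than that of partner B, 11.3 kcal/mol. Against this distortion stands an electronic interaction energy of -28.1 kcal/mol between the two distorted partners at the transition state at B3LYP-D3(BJ)/def2-SVP in the gas phase.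

How high is the step itself? The calculation gives a barrier that comes to 25.0 kcal/mol above the complex of the two partners, in electronic energy at ωB97M-V/def2-TZVP//B3LYP-D3(BJ)/def2-SVP in the gas phase. Where does the step end? The five-membered ring of the product lies at a reaction energy that comes to -25.2 kcal/mol between the minima at the two ends of the path, in electronic energy at ωB97M-V/def2-TZVP//B3LYP-D3(BJ)/def2-SVP in the gas phase.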